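In the reactant `Fc1ccccc1/[CH:3]=[S+:8]/[O-:7]`, C3 carries one hydrogen and a phenyl ring with a fluorine on the ring carbon next to the point of attachment. C3 is doubly bonded to S8, which bears a formal positive charge, and S8 is singly bonded to O7, which bears a formal negative charge. The alkyne `FC(F)(F)[C:5]#[CH:2]` has two carbons joined by a triple bond: C2 carries a hydrogen, and C5 carries the trifluoromethyl group. The step as a whole is `Fc1ccccc1/[CH:3]=[S+:8]/[O-:7].FC(F)(F)[C:5]#[CH:2]>>Fc1ccccc1[C@H:3]1[S:8][O:7][CH:2]=[C:5]1C(F)(F)F`.

Two new bonds are needed to reach the drawn product. C3-C5 forms, joining the carbon with the aryl ring to the carbon with the trifluoromethyl group. O7-C2 forms, joining the oxygen to the alkyne carbon with the hydrogen. C3-S8 drops to a single bond, and C5-C2 goes from a triple to a double bond. O7-S8 is drawn single on both sides. The formal charges on S8 and O7 are absent from the product, in which S8 is bonded to C3 and O7 alone. The product is a five-membered ring of C3, S8, O7, C2 and C5, with three of these atoms from the sulfur-bearing reactant and two from the alkyne. The aryl ring and the trifluoromethyl group end up on neighbouring ring atoms, C3 and C5, and C3 is a stereocentre in the product, drawn as one configuration. At the saddle point the reacting atoms form a ring of five atoms. The drawings settle which atoms end up bonded; the energy of passing through that saddle point is a question for the calculation.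

Each number in a solvent rests on single points at the gas-phase geometries, in electronic energy at B3LYP-D3(BJ)/def2-SVP, and is set against the gas phase; the barrier is counted from the complex of the two partners; up to 0.5 kcal/mol counts as about the same. For this ring closure the calculation finds a barrier of 13.2 kcal/mol in the gas phase. Acetonitrile raises the barrier by 0.7 kcal/mol in the conductor-like model and raises it by 0.2 kcal/mol in SMD: the second counts as about the same as in the gas phase. Toluene raises the barrier by 0.4 kcal/mol in the conductor-like model and raises it by 0.1 kcal/mol in SMD: both count as about the same as in the gas phase. Between the two solvents in the conductor-like model the barrier differs by 0.3 kcal/mol, which counts as about the same. Charges are IAO charges. The labelled atoms are, as drawn, C3, S8, O7, C2 and C5: C3-C5 and O7-C2 form, C3-S8 drops to a single bond, the triple bond C5-C2 becomes a double bond, and O7-S8 is drawn single on both sides. Signs aside, the labelled atoms bear 0.38 e less charge at the transition state than at the reactant end of the path. Of every 100 steps computed alike whose labelled atoms bear over 0.10 e less charge, signs aside, at the transition state, acetonitrile in the conductor-like model lowers the barrier in 31, leaves it about the same in 35 and raises it in 34: this step is one of the 34 with the higher barrier; in SMD acetonitrile leaves this step's barrier about the same. Oxidised sulfur needs a larger basis than def2-SVP. On the same geometries the more reliable ωB97M-V/def2-TZVP gives this step a gas-phase barrier of 20.3 kcal/mol.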